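`CC(C)C[C@@:8]1([N:6](C)C)[N:9]=[N:7]1`

C8 carries two groups outside its ring, a dimethylamino group through N6 and an isobutyl chain through a methylene carbon, in the step `CC(C)C[C@@:8]1([N:6](C)C)[N:9]=[N:7]1>>CC(C)C[C:8][N:6](C)C.[N:9]#[N:7]`. As drawn, from left to right, this step is a loss of dinitrogen from a diazirine to a carbene. The reactant `CC(C)C[C:8]1([N:6](C)C)[N:9]=[N:7]1` has a three-membered ring of one carbon, C8, and two nitrogen atoms, N7 and N9, and these two nitrogen atoms share a double bond. C8 is drawn with four single bonds, two of them inside the ring. N6 bears two methyl groups besides its bond to C8. The carbon next to the methylene carbon of the chain is a branch point with two methyl groups. On the product side stand two separate molecules. The carbene `CC(C)C[C:8][N:6](C)C` has C8 with two bonds, one to N6 and one to the methylene carbon, and it carries no formal charge. The other molecule, dinitrogen `[N:9]#[N:7]`, consists of N7 and N9 alone, joined by a triple bond. C8-N9 and C8-N7 break. The drawing marks no bond between atoms that were apart on the reactant side. N9-N7 is a double bond on the left and a triple bond on the right. The energies are electronic, in the gas phase; by reaction energy is meant the difference between the separate, relaxed molecules of the two sides; the two levels differ in how the energy is computed, not in the structures: the geometries are those of B3LYP-D3(BJ)/def2-SVP. From B3LYP-D3(BJ)/def2-SVP to ωB97M-V/def2-TZVP this step's reaction energy goes from -14.2 kcal/mol to -20.4 kcal/mol; that is a shift of -6.2 kcal/mol. In this class, with 107 steps counted, shifts run from -6.8 kcal/mol to -5.3 kcal/mol in eight cases of ten, with a median of -6.2 kcal/mol; this step is among those counted and lies inside that span. Given a further step of the class, the estimate of the reaction energy at ωB97M-V/def2-TZVP is the value at B3LYP-D3(BJ)/def2-SVP less 6.2 kcal/mol, allowing 0.9 kcal/mol, that span's farthest reach from its median; the margin tells how well the one level can stand in for the other in this class, not how accurate either is. Worked on this step, -14.2 kcal/mol less 6.2 kcal/mol makes -20.4 kcal/mol: the value at ωB97M-V/def2-TZVP, to the tenth.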